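In `C[C:3]1([NH2:1])C([CH:2]=[O:8])[CH2:5]1>>[H]/[N:1]=[C:3](\C)C1[CH:2]([OH:8])[CH2:5]1`, the bonds to be made are C5-C2 and O8-H1, and the bonds to be broken are C3-C5 and N1-H1. The bonds that change in this step: a carbon-carbon bond forms, a hydrogen-oxygen bond forms, a carbon-carbon bond breaks, a hydrogen-nitrogen bond breaks, a carbon-nitrogen single bond becomes a double bond and a carbon-oxygen double bond becomes a single bond; the members of its class, steps that start from one molecule, drawn from a public data set and recomputed here, share this pattern. The class takes in which changing bonds share an atom and leaves out all else in a structure; in size the members go up to 10 non-hydrogen atoms.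

The reactant `C[C:3]1([NH2:1])[CH2:5]C1[CH:2]=[O:8]` is a cyclopropane whose three ring atoms are C3, C5 and one unlabelled carbon. C3 is a quaternary ring carbon: it bears a methyl group and the amino group of N1, and H1 is one of the two hydrogens on that nitrogen. C5 is the ring methylene, bonded to C3 and to the unlabelled ring carbon. That unlabelled carbon carries one hydrogen and the formyl group, whose carbon is C2 and whose oxygen is O8. C2 stands outside the ring in the reactant, two bonds away from C5, and it bears one hydrogen. At the saddle point, N1, H1, O8, C2, C5 and C3 form a ring of six reacting atoms. The product `[H]/[N:1]=[C:3](\C)C1[CH2:5][CH:2]1[OH:8]` is a new cyclopropane, with C2 as a ring member bonded to C5 and bearing the hydroxyl group O8-H1. C3 now lies outside the ring as the carbon of an imine, double-bonded to N1, which bears one hydrogen.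

Gas phase, electronic energies, barriers from the minimum at the reactant end of the path; the geometries come from B3LYP-D3(BJ)/def2-SVP. From M06-2X/def2-TZVP to ωB97M-V/def2-TZVP this step's barrier goes from 46.4 kcal/mol to 45.5 kcal/mol: by -0.9 kcal/mol. Its class, 60 steps computed alike, has a median of +0.2 kcal/mol for that change, with eight of ten from -0.9 kcal/mol to +2.9 kcal/mol: this step lies at the lower edge of that span. A small median move, +0.2 kcal/mol: the allowance is what to mind; for a next step of this class computed alike, add the class's median to its barrier at M06-2X/def2-TZVP and allow 2.7 kcal/mol either way for the barrier at ωB97M-V/def2-TZVP: eight of ten or more of the counted steps lay inside. This step's own two misses: 0.9 kcal/mol with nothing added, 1.1 kcal/mol with the median added (46.6 kcal/mol against 45.5 kcal/mol); the second is within the allowance; here the barrier at M06-2X/def2-TZVP taken as it is lies nearer than the sum. This step belongs to the 60 steps counted.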